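The reactant `c1ccc([C:5](/[CH:4]=[CH:6]\[CH:2]=[CH2:3])=[CH2:1])cc1` is an open chain of six labelled carbon atoms, running C1, C5, C4, C6, C2, C3, with three double bonds as drawn. Both ends of the chain, C1 and C3, are methylene carbons. The phenyl group sits on C5, which is the neighbour of C1 and is itself no chain end. The middle double bond, C6-C4, is drawn with its two chain substituents on the same side. The product `c1ccc([C:5]2=[CH:4][CH:6]=[CH:2][CH2:3][CH2:1]2)cc1` holds the same six carbon atoms in a six-membered ring, and the phenyl group is still on C5.

Comparing the two drawings gives the bonds that change. C3-C1 forms and closes the ring. C3-C2, C6-C4 and C5-C1 each drop to a single bond. C2-C6 and C4-C5 each rise to a double bond.

From the structures alone, a forecaster expected a single ring closure with one continuous descent behind the saddle point. The forecaster reasoned that the phenyl group, placed on an inner carbon of the chain, should change the barrier of the unsubstituted chain only slightly. It reasoned that some conjugation between the phenyl group and C5-C1 would be given up as C1 changes its shape, so the barrier was expected to be equal to the parent's or marginally above it. The forecaster argued that the main change of shape would be the two ends coming toward each other while the bond lengths along the chain even out, and that the saddle point should therefore stand midway between the two ends of the path.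

Two conventions come before the numbers. On energies: energies are given in electronic energy at B3LYP-D3(BJ)/def2-SVP in the gas phase, unless something else is named, and a barrier is counted from the minimum at the reactant end of the path. On bonding: by bond order is meant the Wiberg bond order in the IAO basis, by charge the IAO charge.

The path is now followed from the reactant end, with the distance between the two methylene ends as the thing to watch. Near the start, at 2% of the stretch of the path in which the bonds change the electronic energy at B3LYP-D3(BJ)/def2-SVP in the gas phase is 6.7 kcal/mol above the minimum at the reactant end of the path, with C3-C1 at 2.83 Å (bond order 0.06). The next question is where the top of the profile stands. In the calculation, the transition state lies at 50% of the stretch of the path in which the bonds change. Regarding that position, the blind forecast that the transition state would be central holds: judged by how far the bond changes have come, the transition state is central.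

How high is the top? The saddle point corresponds to a barrier of 18.7 kcal/mol in electronic energy above the minimum at the reactant end of the path at B3LYP-D3(BJ)/def2-SVP in the gas phase. On the same geometries, the second functional yields a barrier of 23.3 kcal/mol in electronic energy above the minimum at the reactant end of the path at ωB97M-V/def2-TZVP//B3LYP-D3(BJ)/def2-SVP in the gas phase. Set against the first of these, the blind forecast of 32.0 kcal/mol for the barrier in electronic energy above the minimum at the reactant end of the path at B3LYP-D3(BJ)/def2-SVP in the gas phase lies 13.3 kcal/mol over the calculated value.

Beyond the saddle point the quantity to watch is again the contact of the two former chain ends, now on its way to a ring bond. For this bond the calculation finds that C3-C1 reaches half of its change at 55% of the stretch of the path in which the bonds change. Close to the product end, at 96% of the stretch of the path in which the bonds change the electronic energy at B3LYP-D3(BJ)/def2-SVP in the gas phase is 7.2 kcal/mol below the minimum at the reactant end of the path, with C3-C1 at 1.70 Å (bond order 0.95). What remains is the shape of the profile as a whole. The blind forecast that the path would run in one stage holds: the path runs in one stage.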